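The reactant `[NH2:9][c:6]1cc[nH][c:5]1[OH:7]` is a five-membered ring holding one ring nitrogen. Two neighbouring ring carbons carry the reacting groups: C6 bears an amino group through N9, and C5 bears a hydroxyl group through O7. C5 is also bonded to the ring nitrogen. One hydrogen of the amino group is H9, and the hydroxyl hydrogen is H7.

What has to happen to reach the products `[H][H]` and `[H]/[N:9]=[C:6]1\C=CN[C:5]1=[O:7]`? N9-H9 breaks, O7-H7 breaks, and H9-H7 forms as the new bond of the departing dihydrogen. In the drawn product N9-C6 rises to a double bond, and C5-O7 rises to a double bond as well, which leaves an imine beside a ring carbonyl group.

How are the reacting atoms arranged at the saddle point? H7, O7, C5, C6, N9 and H9 form a ring of six atoms there.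

Where do the geometries come from? The saddle point and the minima on both sides of it were optimised at B3LYP-D3(BJ)/def2-SVP in the gas phase, and every other level is a single point on those geometries. As for the energies, what follows is electronic energy at B3LYP-D3(BJ)/def2-SVP in the gas phase wherever nothing else is named, with each barrier counted from the minimum at the reactant end of the path.

What does leaving out the dispersion term in the level's name do to the barrier? Set against B3LYP-D3(BJ)/def2-SVP, B3LYP/def2-SVP//B3LYP-D3(BJ)/def2-SVP raises the barrier, counted from the minimum at the reactant end of the path, by 1.1 kcal/mol, both in electronic energy in the gas phase.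

What does the next level in the series do? Set against B3LYP-D3(BJ)/def2-SVP, M06-2X/def2-TZVP//B3LYP-D3(BJ)/def2-SVP raises the barrier, counted from the minimum at the reactant end of the path, by 13.1 kcal/mol, both in electronic energy in the gas phase.

And the remaining level? Set against B3LYP-D3(BJ)/def2-SVP, ωB97M-V/def2-TZVP//B3LYP-D3(BJ)/def2-SVP raises the barrier, counted from the minimum at the reactant end of the path, by 11.2 kcal/mol, both in electronic energy in the gas phase.

How high, then, is the barrier itself at each of these levels? In the calculation, on the geometries optimised at B3LYP-D3(BJ)/def2-SVP, the saddle point's and those of the minima on both sides, the barrier in electronic energy above the minimum at the reactant end of the path in the gas phase comes to 57.7 kcal/mol at B3LYP-D3(BJ)/def2-SVP, 58.8 kcal/mol at B3LYP/def2-SVP, 70.8 kcal/mol at M06-2X/def2-TZVP and 68.9 kcal/mol at ωB97M-V/def2-TZVP.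

What separates the two ends of the path? At the geometry's own level the calculation finds a reaction energy of 17.9 kcal/mol in electronic energy between the minima at the two ends of the path at B3LYP-D3(BJ)/def2-SVP in the gas phase. The same step comes out with a reaction energy of 17.4 kcal/mol in electronic energy between the minima at the two ends of the path at B3LYP/def2-SVP//B3LYP-D3(BJ)/def2-SVP in the gas phase. Next stands a reaction energy of 24.5 kcal/mol in electronic energy between the minima at the two ends of the path at M06-2X/def2-TZVP//B3LYP-D3(BJ)/def2-SVP in the gas phase. The series closes with a reaction energy of 21.9 kcal/mol in electronic energy between the minima at the two ends of the path at ωB97M-V/def2-TZVP//B3LYP-D3(BJ)/def2-SVP in the gas phase.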